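The labelled lactone `O=[C:11]1[C@H:9]2[CH:4]=[C:2](C(F)(F)F)[C@@H:7]([O:10]1)[C:6](c1ccco1)=[CH:1]2` is a bicyclic molecule with two bridgehead carbons, C7 and C9, each bearing one hydrogen. Three bridges span them: the alkene of C4 and C2, the alkene of C1 and C6, and the lactone unit of O10 and the carbonyl carbon C11. The ring oxygen O10 is bonded to C7, and the carbonyl carbon C11 is bonded to C9. A trifluoromethyl group stands on C2 and a furan ring on C6, so both substituents stand on carbons bonded to C7. The neighbours of C9 on the alkene bridges, C4 and C1, carry hydrogen alone. The furan ring bears no labels and is the same on both sides of the reaction.

The step as drawn is `O=[C:11]1[C@H:9]2[CH:4]=[C:2](C(F)(F)F)[C@@H:7]([O:10]1)[C:6](c1ccco1)=[CH:1]2>>O=[C:11]=[O:10].FC(F)(F)[c:2]1[cH:4][cH:9][cH:1][c:6](-c2ccco2)[cH:7]1`. Setting the two sides against each other shows what has to happen. One molecule goes in and two come out. The bridge of O10 and C11 leaves as carbon dioxide, and for that C9-C11 and C7-O10 break. Two bonds break and none forms. O10 stays bonded to C11, and O10-C11 rises to a double bond in the departing carbon dioxide. The six carbons C9, C4, C2, C7, C6 and C1 stay joined in a ring of six, and this ring carries both substituents in the product. The trifluoromethyl and furan groups end up meta to each other on that ring, with C7 between them. The open question is the height of the barrier on this path.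

Each number in a solvent rests on single points at the gas-phase geometries, in electronic energy at B3LYP-D3(BJ)/def2-SVP, and is set against the gas phase; the barrier is counted from the minimum at the reactant end of the path; up to 0.5 kcal/mol counts as about the same. For this fragmentation the calculation finds a barrier of 16.4 kcal/mol in the gas phase. In the conductor-like model acetonitrile lowers the barrier by 0.4 kcal/mol and toluene lowers it by 0.2 kcal/mol: both count as about the same as in the gas phase. In SMD acetonitrile lowers the barrier by 0.3 kcal/mol and toluene lowers it by 0.1 kcal/mol: both count as about the same as in the gas phase. The conductor-like model and SMD lie within 0.5 kcal/mol of each other in the barrier, for each solvent. The charges are IAO charges. The labelled atoms are, as drawn, the bridgehead carbons C7 and C9, the alkene carbons C1, C2, C4 and C6, and the lactone atoms O10 and C11: C9-C11 and C7-O10 break, O10-C11 rises to a double bond, C9-C4, C9-C1, C2-C7 and C7-C6 gain double-bond character, and C4-C2 and C1-C6 give up double-bond character. Signs aside, the labelled atoms bear about as much charge at the transition state as at the reactant end of the path. In every 100 steps computed alike whose labelled atoms bear about as much charge, signs aside, at the transition state, acetonitrile in the conductor-like model lowers the barrier in 48, raises it in 17 and leaves it about the same in 35: this step belongs to the 35 with about the same barrier; in SMD acetonitrile leaves this step's barrier about the same.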